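An acetyl group on one partner, an ethyl group and an ester group on the other: these are the groups on the reacting atoms in `CC(=O)[C:2]#[N+:4][O-:1].CC[C:9]#[C:8]C(=O)OC>>CC[c:9]1[c:2](C(C)=O)[n:4][o:1][c:8]1C(=O)OC`. The step drawn here, read from left to right, is a 1,3-dipolar cycloaddition of a nitrile oxide to an alkyne. In the left-hand molecule, C2 carries the acetyl group and is triple-bonded to N4; N4 bears a formal positive charge and is bonded to O1, which bears a formal negative charge. The other molecule on the left is an open-chain ester with a triple bond between C9 and C8. The ethyl group stands on C9, and the carbonyl carbon of the methyl ester group is bonded directly to C8. None of C2, C9 or C8 carries a hydrogen on either side. The right-hand side holds a single molecule, an isoxazole, and every atom of both reactants ends up in it, with nothing split off. Its five-membered ring runs O1, N4, C2, C9, C8 and back to O1. Two bonds are new: C2-C9 joins the acetyl-bearing carbon to the ethyl-bearing carbon, and O1-C8 joins the oxygen to the ester-bearing carbon. C2-N4 drops to a double bond, and C9-C8 drops to a double bond. The formal charges on N4 and O1 are gone from the drawing. Electronic energies in the gas phase are used throughout; each reaction energy is taken between the separate, relaxed molecules of the two sides; the geometries come from B3LYP-D3(BJ)/def2-SVP and stay the same at both levels. This step's reaction energy is -77.0 kcal/mol at B3LYP/def2-SVP and -85.1 kcal/mol at B3LYP-D3(BJ)/def2-SVP, a shift of -8.1 kcal/mol. Within the class, over 231 counted steps, shifts run from -8.5 kcal/mol to -5.4 kcal/mol in eight cases of ten, with a median of -7.0 kcal/mol; this step is among those counted and lies inside that span. Given a further step of the class, its reaction energy at B3LYP/def2-SVP less 7.0 kcal/mol stands for the one at B3LYP-D3(BJ)/def2-SVP, allowing 1.6 kcal/mol, as far as that span reaches from the median; the margin tells how well the one level can stand in for the other in this class, not how accurate either is. On this step: -77.0 kcal/mol less 7.0 kcal/mol gives -84.0 kcal/mol; the value computed at B3LYP-D3(BJ)/def2-SVP is -85.1 kcal/mol; 1.1 kcal/mol apart, inside the margin.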